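Student: How high is the barrier when `CCO` hands a hydrogen to `C#CNC` and gives off `O`, and how good was a forecast made from the drawings alone?

Tutor: Let us be clear about what the forecaster had. It saw the drawn structures, the list of bonds that change, the method and the medium. It saw no energy, no length and no bond order. The labelled reaction is `C[NH:9][C:5]#[CH:6].[CH3:8][CH2:7][OH:4]>>[CH2:8]=[CH2:7].C[N:9]=[C:5]=[CH2:6].[OH2:4]`. Read it with me. In the alcohol, C8-H8 breaks and C7-O4 breaks, and what remains of its carbon skeleton is `[CH2:8]=[CH2:7]`. In the other reactant, N9-H9 breaks. Two new bonds appear in the products: H8-C6 forms and O4-H9 forms. The reacting atoms lie in a ring of eight atoms at the saddle point.

Now the forecast. The forecaster reasoned that an unactivated methyl hydrogen and a carbon-oxygen single bond would both have to give in one motion. It reasoned that a wide ring of many atoms would have to be organised as well, so the barrier should be costly compared with a plain proton transfer. The forecaster thought the hydrogen on nitrogen would be the easiest to loosen, so N9-H9 was expected to be clearly stretched at the saddle point. The forecaster held that the methyl hydrogen would resist until the carbon-oxygen bond had given way, so H8-C6 was expected to be still long. The forecaster assumed that the two sides would differ little in energy, so the transition state should sit in the middle between them.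

Then the calculation, geometry to begin with. The saddle point shows lengths of 1.57 Å for H8-C6 and 1.09 Å for O4-H9 and 1.26 Å for C8-H8 and 1.93 Å for C7-O4 and 1.45 Å for N9-H9 at the transition state. To speak of how far each bond has come we need a convention: the bond orders are of Wiberg's kind, in the IAO basis and the charges are IAO charges, at B3LYP-D3(BJ)/def2-SVP on the data set's geometries. On the hydrogen that goes from nitrogen to oxygen: N9-H9 has made 66% of its change in bond order at the transition state, and O4-H9 has made 64% of its change in bond order. On the hydrogen that goes from carbon to carbon: C8-H8 has made 39% of its change in bond order, and H8-C6 has made 32% of its change in bond order. For the carbon-oxygen bond, C7-O4 has made 55% of its change in bond order. Comparing the two hydrogens, N9-H9 is further along than H8-C6 at the transition state. Over the whole set, the several forming and breaking bonds have made 51% of their change in bond order on average at the transition state, and the calculation gives a synchronicity of 0.84 at the transition state.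

For the energies a convention is needed too: the level is B3LYP-D3/TZVP in the gas phase and the energies are given in electronic energy, unless something else is named; a barrier is counted from the separate reactants, each as the data set optimised it on its own. The energies are the RGD1 data set's own, at B3LYP-D3/TZVP; the set assigned the saddle point to this reaction with a trained classifier and reports no path followed from it at a DFT level; bond orders and charges are ours, at B3LYP-D3(BJ)/def2-SVP on the data set's geometries. The calculation gives a barrier of 47.9 kcal/mol in electronic energy at B3LYP-D3/TZVP in the gas phase (above the separate reactants, each as the data set optimised it on its own). Between the two sides it gives a reaction energy of -3.0 kcal/mol in electronic energy at B3LYP-D3/TZVP in the gas phase (between the molecules of the two sides, each as the data set optimised it on its own). For the way back it gives a 50.9 kcal/mol reverse barrier in electronic energy at B3LYP-D3/TZVP in the gas phase (above the separate products, each as the data set optimised it on its own).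

Now the verdicts, one guess after another. On the barrier: the blind forecast of 45.0 kcal/mol for the barrier in electronic energy at B3LYP-D3/TZVP in the gas phase (above the separate reactants, each as the data set optimised it on its own) came out 2.9 kcal/mol too low. On the bond from nitrogen to its hydrogen: the blind forecast of 1.25 Å for N9-H9 at the transition state came out 0.20 Å too short. On the new bond to the alkyne carbon: the forecast of 1.45 Å for H8-C6 came out 0.12 Å too short, which counts as a hit. On the place of the saddle point: the blind forecast that the transition state would be central holds: the transition state is central.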